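`O=[C:6]=[C:4](Cl)Cl.CC[C:1]#[C:5]C1CCC1`

What does replacing the cyclobutyl group on C5 of `CC[C:1]#[C:5]C1CCC1` by the trifluoromethoxy group of `CC[C:1]#[C:5]OC(F)(F)F` do to the ring closure with `O=[C:6]=[C:4](Cl)Cl`? For the trifluoromethoxy member the step is drawn as `O=[C:6]=[C:4](Cl)Cl.CC[C:1]#[C:5]OC(F)(F)F>>CC[C:1]1=[C:5](OC(F)(F)F)[C:6](=O)[C:4]1(Cl)Cl`. The cyclobutyl member is drawn the same way, with its own group in that position. Each product carries a four-membered ring. Two bonds form: C4-C1 joins the carbon bearing the two chlorines to the alkyne carbon with the ethyl group, and C6-C5 joins the carbonyl carbon to the alkyne carbon that holds the varied group. The varied group sits directly on an atom that gains a bond, and C1 carries the same ethyl group in both members.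

Two matters are open. How high is the barrier in each member? How do the two new bonds stand at each transition state? What follows is electronic energy at ωB97M-V/def2-TZVP on geometries from B3LYP-D3(BJ)/def2-SVP in the gas phase, with each barrier counted from the complex of the two partners, wherever nothing else is named. In the calculation, going from the cyclobutyl member to the trifluoromethoxy member raises the barrier in electronic energy above the complex of the two partners at ωB97M-V/def2-TZVP//B3LYP-D3(BJ)/def2-SVP in the gas phase by 2.7 kcal/mol, from 15.5 kcal/mol to 18.2 kcal/mol. The trifluoromethoxy member also has a 15.6 kcal/mol barrier in electronic energy above the complex of the two partners at B3LYP-D3(BJ)/def2-SVP in the gas phase for the trifluoromethoxy member. The cyclobutyl member has an 11.7 kcal/mol barrier in electronic energy above the complex of the two partners at B3LYP-D3(BJ)/def2-SVP in the gas phase for the cyclobutyl member.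

The transition states come next, one bond at a time. By bond order is meant the Wiberg bond order in the IAO basis, at B3LYP-D3(BJ)/def2-SVP. The group stands on C5. The bond to take up now is C6-C5. How long is it in the two optimised structures? C6-C5 at the transition state of the trifluoromethoxy member, 1.89 Å, is longer than that bond at the transition state of the cyclobutyl member, 1.69 Å. The other new bond joins C1, with its ethyl group, to C4, and the optimised structures have C4-C1 at the transition state of the trifluoromethoxy member, 2.92 Å, is longer than that bond at the transition state of the cyclobutyl member, 2.75 Å. Which of the two new bonds has come further within each member? C6-C5 is further along than C4-C1 at the transition state of the cyclobutyl member, and C6-C5 is further along than C4-C1 at the transition state of the trifluoromethoxy member. How much of the bonding change has been made at this point? The mean share of their change in bond order that the two forming bonds have made at the transition state of the cyclobutyl member, 36%, is larger than that at the transition state of the trifluoromethoxy member, 23%, and the transition state is early in both members. How evenly do the two bonds change? The synchronicity at the transition state of the cyclobutyl member, 0.35, and that at the transition state of the trifluoromethoxy member, 0.32, are about the same. Where does the path end once the ring has closed? The reaction energy in electronic energy between the minima at the two ends of the path at ωB97M-V/def2-TZVP//B3LYP-D3(BJ)/def2-SVP in the gas phase for the cyclobutyl member, -53.2 kcal/mol, is higher than that for the trifluoromethoxy member, -63.5 kcal/mol. And the C6-C5 distance at the transition state: does it go along with the barrier in this pair? In this pair the lower barrier in electronic energy above the complex of the two partners at ωB97M-V/def2-TZVP//B3LYP-D3(BJ)/def2-SVP in the gas phase goes with the shorter C6-C5 distance at the transition state.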